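Look at the board, everyone, and take a moment with this step: `CC(=O)c1ccc[n:3][c:5]1[N:6]=[N+:4]=[N-:2]>>CC(=O)c1ccc[n:3]2[c:5]1[n:6][n:4][n:2]2`.

The forecaster's first thought was that the lone pair on N3 should attack the end nitrogen N2, while the azide would bend from a straight line toward the angles of a five-membered ring.

The step drawn here, read from left to right, is an azide-tetrazole ring closure.

Read the drawing with me. The azide hangs on C5 through N6, with N4 in the middle and N2 at the end. C5 is bonded to the ring nitrogen N3, which puts the two atoms of the new bond in the same molecule. N3-N2 is the one new bond, and nothing has to break as drawn. The product carries a new five-membered ring fused to the six-membered ring. Its atoms are N3, C5, N6, N4 and N2. The acetyl group stands on the ring carbon next to C5, and that carbon has no bond to N3.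

What should such a closure cost? The forecaster reasoned that the azide would have to be held pointing toward N3 before it could bend. It reasoned that two nitrogens with lone pairs should repel one another at intermediate distance.

And what would the acetyl group do? The forecaster argued that its inductive pull would weaken the lone pair on N3 and raise the barrier. The carbonyl oxygen was mistakenly thought to attract N6 in an open conformer, though N6 is electron-rich and the positive nitrogen of the azide is N4. That conformer would then be the lowest minimum, and the cyclizing conformer should cost a little extra. The forecaster concluded that all of these costs should stack up on the barrier.

Where on the path should the saddle point lie? The forecaster judged that a mildly exothermic closure should have no late transition state. The forecaster expected a central one instead. The forming bond should be much longer than the final single bond and still inside the nonbonded contact distance.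

Now you can leave the structures and turn to the calculation. What follows is enthalpy at PBE0-D3(BJ)/def2-TZVP on geometries from B3LYP-D3(BJ)/def2-SVP in the gas phase wherever nothing else is named, with each barrier counted from the reactant at its lowest located minimum.

How high is the climb? The computed path has a barrier in enthalpy above the reactant at its lowest located minimum at PBE0-D3(BJ)/def2-TZVP//B3LYP-D3(BJ)/def2-SVP in the gas phase that comes to 17.7 kcal/mol. The blind forecast of 24.0 kcal/mol for the barrier in enthalpy above the reactant at its lowest located minimum at PBE0-D3(BJ)/def2-TZVP//B3LYP-D3(BJ)/def2-SVP in the gas phase was 6.3 kcal/mol too high.

And the two ends of the step? They stand apart by a reaction energy of -6.2 kcal/mol in enthalpy between the separate, relaxed molecules of the two sides at PBE0-D3(BJ)/def2-TZVP//B3LYP-D3(BJ)/def2-SVP in the gas phase.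

What kind of path joins them? The saddle point has a single imaginary frequency of 262i cm-1, and the path runs in one stage.

Now go to the new bond. The optimised saddle point has an N3-N2 distance of 2.02 Å at the transition state. The forecast of 2.00 Å for N3-N2 was 0.02 Å too short, which counts as a hit. The closed ring then has an N3-N2 distance of 1.36 Å at the product end of the path.

What happens to the electrons along the way? You need one convention for that: charges are IAO charges and bond orders are Wiberg bond orders in the IAO basis, at B3LYP-D3(BJ)/def2-SVP.

Take the two nitrogens of the new bond in turn. The calculation has N3 with a charge of -0.32 e at the reactant end of the path and N3 with a charge of -0.19 e at the transition state. Its partner appears as N2 with a charge of -0.12 e at the reactant end of the path and N2 with a charge of -0.06 e at the transition state.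

How far have the bonds come? The saddle point carries a bond order of 0.41 for N3-N2, along with a bond order of 1.17 for C5-N6 and a bond order of 2.13 for N4-N2. N3-N2 has made 34% of its change in bond order.

Where on the path, then, does the saddle point lie? The blind forecast that the transition state would be central does not hold: the saddle point is early.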